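The ring of atoms in which the bonds change, five of them at the saddle point and of exo shape, is assembled from the two molecules of `CC[N+:1](=[CH2:7])[O-:2].C/[N:3]=[CH:8]/CC(F)F>>CC[N:1]1[CH2:7][N:3](C)[C@H:8](CC(F)F)[O:2]1`. The step drawn here, read from left to right, is a 1,3-dipolar cycloaddition of a nitrone to an imine.

The nitrone `CC[N+:1](=[CH2:7])[O-:2]` brings three atoms in a row: C7, N1 and O2. N1 bears the formal positive charge and O2 the formal negative charge; C7 is joined to N1 by a double bond and O2 is joined to N1 by a single bond. The imine `C/[N:3]=[CH:8]/CC(F)F` brings two atoms, N3 and C8, joined by a double bond, and it is drawn with the methyl group on N3 and the carbon chain on C8 on opposite sides of that bond.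

The groups at these atoms are few. N1 carries an ethyl group. C7 is a methylene end, with two hydrogens and no carbon substituent. O2 is bonded to N1 alone. N3 carries the methyl group. C8 carries one hydrogen and a difluoroethyl group: a methylene carbon stands directly on C8, and the two fluorines stand on the next carbon out, one atom removed from the reacting centre.

Two new bonds form between the molecules. C7-N3 joins the methylene end of the nitrone to the imine nitrogen, and O2-C8 joins the nitrone oxygen to the imine carbon. In the same step C7-N1 drops to a single bond, and N3-C8 drops to a single bond. N1-O2 is drawn as a single bond on both sides of the arrow, and the drawing of the product carries neither of the formal charges.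

The product `CC[N:1]1[CH2:7][N:3](C)[C@H:8](CC(F)F)[O:2]1` is a saturated ring of five atoms, with one oxygen and two nitrogens in it. Read round the ring, the atoms run N1, C7, N3, C8, O2 and back to N1. C7 now stands between the two nitrogens, and C8 stands between N3 and O2. The ethyl group remains on N1 and the methyl group on N3. C8 bears four different substituents, namely hydrogen, N3, O2 and the difluoroethyl group, and the product is drawn with one configuration at that carbon.

Energies are electronic, at B3LYP-D3(BJ)/def2-SVP in the gas phase, counted from the complex of the two partners; how far a bond has come means the share made of its change in Wiberg bond order between the path's two ends. 20.1 kcal/mol up to the saddle point, -13.9 kcal/mol from end to end of the path. The saddle point in numbers: C7-N3 1.97 Å (bond order 0.47) and O2-C8 2.01 Å (bond order 0.41). There the two forming bonds have come 46% of their way on the mean; in its class, 62 steps computed alike, the median is 44% and eight of ten lie between 41% and 47%: this step lies at the upper edge of that span, within a point of its end. Up to a reaction energy of -12.4 kcal/mol, their median, these steps make up the more downhill half, with saddle points at a median of 43%; the other half at 45%: in this class the bonds have come less far at the saddle points of the more downhill steps; this step is of the more downhill half. Three classes, computed alike and ordered by their median reaction energies, each with that median and, behind it, the median of how far the bonds have come at its saddle points: a 1,5-electrocyclisation of an N-vinyl nitrile imine, 104 steps: -39.9 kcal/mol, 26%; this step's class, 62 steps: -12.4 kcal/mol, 44%; a 1,5-electrocyclisation of a vinyldiazo compound to a 3H-pyrazole, 73 steps: -2.4 kcal/mol, 41%. Within 3 points of the median of this step's class: there lie eight of ten or more of its steps, and so much a next step of the class has to allow for; less far the more downhill that next step is. At the more reliable ωB97M-V/def2-TZVP the median reaction energy for the 1,5-electrocyclisation of an N-vinyl nitrile imine would be about -51 kcal/mol in place of -39.9 kcal/mol. At ωB97M-V/def2-TZVP the median reaction energy for the 1,5-electrocyclisation of a vinyldiazo compound to a 3H-pyrazole would be about -9 kcal/mol in place of -2.4 kcal/mol.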